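Every bond in these molecules survives the step, and each atom keeps its partners from start to end. The step, each time, is a rotation about the carbon-nitrogen bond in a tertiary amide. Take `C(=O)(c1cn2c([CH2:4][N:1]([CH2:7]C2)[C:6](=[O:5])[c:3]2[n:2](ccc2)C)n1)NO`, case A, and `c1ccc(CO/N=C2/[CH2:8][N:9]([C:10]([c:13]3ccc(o3)[N+]([O-])=O)=[O:11])[CH2:12]C2)cc1`, case B. The neural network potential OrbMol v2 supplied both geometries and energies. Look at what the drawings share at the moving part. In both, a carbonyl carbon holds its oxygen, an aromatic ring and a ring nitrogen, and that nitrogen carries a pair of methylene groups belonging to one ring. Now look at what differs there. In case A, C6 sits on C3 of a pyrrole whose N2 carries a methyl group, and N1 lies in a piperazine ring fused to an imidazole bearing a hydroxamic acid group. In case B, C10 sits on C13 of a furan bearing a nitro group, and N9 lies in a pyrrolidine ring carrying a benzyl oxime ether.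

Start with case A. The scale is gas-phase electronic energy, from the starting form. The computation finds a barrier of 9.0 kcal/mol for case A. A single starting conformer stands behind each barrier. What happens to the methylene groups? C4 and C7 of case A trade places: C4 is on the side of O5 before the turn, C7 after the turn. The torsion O5-C6-N1-C7 of case A goes from about 150° before the turn to 61° at the saddle point and to about 10° after the turn. The torsion O5-C6-N1-C4 of case A goes from about -5° before the turn to -60° at the transition state and to about -160° after the turn. At the transition state both groups on N1 of case A lean toward O5, one on each face of the carbonyl plane. And the axis itself? At the saddle point C6-N1 of case A comes to 1.45 Å; it is 1.38 Å before the turn and 1.37 Å after the turn. The total of the bond angles around N1 of case A is 355° before the turn, about 330° in the transition structure and 359° after the turn. C6-O5 of case A goes from 1.22 Å before the turn to 1.21 Å in the transition state and to 1.22 Å after the turn. Does the aromatic ring stay put? C3-C6 of case A turns as well on the way. The twist about C3-C6 (zero when flat) of case A goes from about 30° before the turn to about 0° at the saddle and to about 30° after the turn. Where does the step finish? The end minus the start of case A comes to 0.3 kcal/mol, and the two count as level. The potential approximates ωB97M-V in def2-TZVPD.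

Turn to the furan amide, where the calculation locates a saddle point 16.6 kcal/mol above the start for case B. Which atoms swap here? C8 and C12 of case B trade places: C8 is on the side of O11 before the turn, C12 after the turn. At the transition state the torsion O11-C10-N9-C12 of case B comes to 58°; it is about 180° before the turn and about 5° after the turn. The torsion angle O11-C10-N9-C8 of case B reads -58° in the transition state, against about -5° before the turn and about 180° after the turn. At the saddle point both groups on N9 of case B lean toward O11, one on each face of the carbonyl plane. What about the axis? Before the turn C10-N9 of case B is 1.35 Å, at the saddle point 1.43 Å, after the turn 1.35 Å. The total of the bond angles around N9 of case B moves from 360° through about 325° at the transition state to 360°. C10-C13 of case B reads 1.48 Å in the transition structure, against 1.49 Å before the turn and 1.49 Å after the turn. C10-O11 of case B moves from 1.22 Å through 1.21 Å at the transition state to 1.22 Å. A single saddle point was computed per molecule, and more may exist. And the finish? The end minus the start of case B is 0.2 kcal/mol, too little to call one the lower. The molecules differ in more than the groups next to the axis. How do the barriers stand against each other? The barrier of case B is 7.6 kcal/mol higher than that of case A.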